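`CC(C)C[C:1]1=[C:4](C)[CH2:5][CH:9]=[CH:11][CH2:8]1>>CC(C)C[c:1]1[c:4](C)[cH:5][cH:9][cH:11][cH:8]1.[H][H]`

`CC(C)(C)[C:1]1=[C:4](C)[CH2:5][CH:9]=[CH:11][CH2:8]1>>CC(C)(C)[c:1]1[c:4](C)[cH:5][cH:9][cH:11][cH:8]1.[H][H]`

The two reactions drawn here belong to one class: read from left to right, each is a loss of dihydrogen from a cyclohexa-1,4-diene to an arene.

The single change between the two structures sits on C1: the isobutyl member carries an isobutyl group there, the tert-butyl member a tert-butyl group. The isobutyl group joins the ring through a methylene carbon; the tert-butyl group joins it through a carbon bearing three methyl groups. The rest of the drawing is common to both. Each reactant is a six-membered ring with two double bonds, C1-C4 and C9-C11, kept apart by the ring methylene carbons C5 and C8. C4 carries a methyl group. C8 is bonded to C1 and C11; C5 is bonded to C4 and C9. In both reactions H8-C8 breaks, C5-H5 breaks and H8-H5 forms, one hydrogen leaving each methylene carbon. No bond to C1 forms or breaks, so the varied group stands on a ring atom next to C8, a carbon that gives up a hydrogen, and C4 stands between C1 and C5. C8-C1, C8-C11, C4-C5 and C5-C9 gain double-bond character. C1-C4 and C9-C11 end as bonds of the new benzene ring. Products: dihydrogen, H8-H5, and a benzene ring with the methyl group on C4 and the varied group on the neighbouring C1.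

No structure is optimised anew for the other kind of energy: geometries and harmonic frequencies are those of B3LYP-D3(BJ)/def2-SVP; both members' barriers are counted from the reactant at its lowest located minimum; two barriers that lie 1.0 kcal/mol or less apart count as too close to call; the barriers are given at B3LYP-D3(BJ)/def2-SVP, in the gas phase, all of them; a zero-point-corrected energy holds the electronic energy and the zero-point energy of the harmonic vibrations.

In electronic energy the calculation gives 45.3 kcal/mol for the isobutyl member and 43.3 kcal/mol for the tert-butyl member; the tert-butyl member's is the lower by 2.0 kcal/mol.

In the zero-point-corrected energy the barrier is 40.6 kcal/mol for the isobutyl member and 38.6 kcal/mol for the tert-butyl member: the two lie 2.0 kcal/mol apart, and the tert-butyl member has the lower barrier.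

The isobutyl member's barrier moves by -4.7 kcal/mol from electronic energy to the zero-point-corrected energy, the tert-butyl member's by -4.7 kcal/mol: taken as the tert-butyl member's barrier less the isobutyl member's, the gap is -2.0 kcal/mol before the change and after, the same to the tenth.

With 107 pairs of 71 reactions of this class counted, the sizes of the moves have these medians: 4.7 kcal/mol for a barrier, 0.1 kcal/mol for a gap; for eight of ten gaps the move is 0.2 kcal/mol or less; where the gap is called in electronic energy, in 45 pairs, the order holds in the zero-point-corrected energy in 44, turns in none and is too close to call in 1; the class's count takes in this pair too.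

Turning to a further pair of the class, take the gap in electronic energy as the estimate of the gap in the zero-point-corrected energy, usually to within 0.2 kcal/mol; a barrier by itself moves by 4.7 kcal/mol in the median, at least twice as far as a gap (0.1 kcal/mol); how true the harmonic treatment is lies outside these numbers.

Here the gap moves by 0.0 kcal/mol, which is within the allowance of 0.2 kcal/mol; the pair's order holds: the tert-butyl member has the lower barrier in electronic energy and in the zero-point-corrected energy.

How often such an estimate holds was counted on some computed cases of the class; for further cases it may hold less often.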